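Student: When `COC(=O)C[N+:7](=[CH2:6])[O-:1].CC/[CH:2]=[CH:5]/C>>CC[C@@H:2]1[O:1][N:7](CC(=O)OC)[CH2:6][C@H:5]1C` runs, which bonds change, and how high does the path go?

Tutor: Two bonds have to be made, C6-C5 and O1-C2. Two drawn double bonds change as well: C6-N7 drops to a single bond, and C5-C2 drops to a single bond. Let us read the two partners slowly, atom by atom. In `COC(=O)C[N+:7](=[CH2:6])[O-:1]`, N7 bears a formal positive charge and O1 a formal negative charge. N7 is bonded to O1, to the methylene carbon C6, and to a chain that ends in the methyl ester group. In `CC/[CH:2]=[CH:5]/C`, C2 and C5 are the two carbons of the double bond; C2 carries an ethyl group and C5 carries a methyl group. So the methylene end C6 meets C5, and O1 meets C2.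

The result is `CC[C@@H:2]1[O:1][N:7](CC(=O)OC)[CH2:6][C@H:5]1C`, which carries a ring of five atoms. Walk round that ring and you pass O1, C2, C5, C6 and N7, with the ester chain on N7, the ethyl group on C2 and the methyl group on C5.

As drawn, from left to right, this step is a 1,3-dipolar cycloaddition of a nitrone to an alkene.

The calculation follows the endo path, with the methyl group on C5 as the reference group. At its transition state the reacting atoms form a ring of five atoms.

With the structures in hand, we can walk along the path, and we need two conventions for that. As for the energies, here the level is B3LYP-D3(BJ)/def2-SVP in the gas phase, energies are told in electronic energy and a barrier is measured from the complex of the two partners, save where something else is named. As for the bonds, by bond order is meant the Wiberg bond order in the IAO basis, by charge the IAO charge.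

Look at the atom pairs C6, C5 and O1, C2: at 24% of the stretch of the path in which the bonds change, the electronic energy at B3LYP-D3(BJ)/def2-SVP in the gas phase is 9.8 kcal/mol above the complex of the two partners, with C6-C5 at 2.49 Å (bond order 0.13), O1-C2 at 2.41 Å (0.11).

Where does the transition state lie? The transition state comes at 47% of the stretch of the path in which the bonds change.

How high does it stand? The calculation finds a barrier that comes to 14.2 kcal/mol above the complex of the two partners, in electronic energy at B3LYP-D3(BJ)/def2-SVP in the gas phase. Beside that stands a barrier that comes to 17.4 kcal/mol above the complex of the two partners, in electronic energy at ωB97M-V/def2-TZVP//B3LYP-D3(BJ)/def2-SVP in the gas phase.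

How far have the two forming bonds changed at that saddle point? At the transition state the two forming bonds stand, on average, at 37% of their change in bond order; under 40% counts as early and over 60% as late, so it is early; the per cent of the stretch measures something else, the place on the way. The path runs in one stage.

Now look again at C6-C5 and O1-C2: at 97% of the stretch of the path in which the bonds change, the electronic energy at B3LYP-D3(BJ)/def2-SVP in the gas phase is 16.3 kcal/mol below the complex of the two partners, with C6-C5 at 1.57 Å (bond order 0.95), O1-C2 at 1.62 Å (0.84).

Note that the point at 97% of that stretch is not the path's end: its energy stands 9.7 kcal/mol above the minimum at the product end of the path. The computed step has a reaction energy of -26.0 kcal/mol between the minima at the two ends of the path, in electronic energy at B3LYP-D3(BJ)/def2-SVP in the gas phase.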